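Start with the groups on and next to the reacting atoms, and read them straight off the reaction as drawn: `CC/[N:2]=[C:3](\CC(=O)OC)[N:1](C)[C:4](C)=O>>CC[N:2](/[C:3](CC(=O)OC)=[N:1]/C)[C:4](C)=O`. As drawn, from left to right, this step is a 1,3-shift of an acyl group between the two nitrogens of an amidine.

What does the molecule on the left, `CC/[N:2]=[C:3](\CC(=O)OC)[N:1](C)[C:4](C)=O`, carry at its reacting atoms? Take N1 to begin with. It has three single bonds: one to a methyl group, one to C3 and one to C4. C4 is the carbonyl carbon of an acetyl group, and it bears a methyl group and a doubly bonded oxygen. You can see, then, that the acetyl group sits on a nitrogen that has no hydrogen.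

What about C3? This carbon stands between the two nitrogens. It has a single bond to N1, a double bond to N2 and a single bond to a methylene carbon. That methylene carbon carries a methyl ester group, which stands outside the labelled atoms. And N2? It has an ethyl group and its double bond to C3. Follow the chain from C4 to N2 and you pass through N1 and C3.

Which bonds change? There are four, all among these labelled atoms. C4-N2 forms, and C4-N1 breaks. N1-C3 rises to a double bond, and C3-N2 drops to a single bond. The methyl group on N1, the ethyl group on N2 and the methylene carbon on C3 stay where they are.

What is new in the product, `CC[N:2]([C:4](C)=O)/[C:3](CC(=O)OC)=[N:1]/C`? The acetyl group now stands on N2, beside the ethyl group, and N1 bears its methyl group and a double bond to C3.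

In this class one molecule passes through the saddle point; level, geometries and harmonic frequencies: B3LYP-D3(BJ)/def2-SVP, gas phase; both barriers count from the reactant at its lowest located minimum. Zero-point energy is what a molecule's vibrations keep at absolute zero; a barrier takes in its change from starting point to saddle point. 33.0 kcal/mol in electronic energy, 31.3 kcal/mol with zero-point energy: a correction of -1.7 kcal/mol. In the 59 reactions counted for this class the median correction is -1.7 kcal/mol, four in five from -2.0 kcal/mol to -1.4 kcal/mol. Taking 1.7 kcal/mol off the electronic barrier of each of these reactions gave the one with zero-point energy to within 0.3 kcal/mol in at least four cases in five: the margin to keep. 33.0 kcal/mol less 1.7 kcal/mol leaves 31.3 kcal/mol; computed: 31.3 kcal/mol; the gap, 0.0 kcal/mol, lies inside the margin.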